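Notes to self, retro-cycloaddition of the unsaturated lactone. Start at the reactant end, with every bond still as drawn. The reactant is `C[C:6]1=[CH:1][CH2:3][O:2][C:8](=O)[CH2:5]1`, a six-membered ring. Going round it: C6 carries the methyl group and is double-bonded to C1, C1 is bonded to the methylene C3, C3 to the ring oxygen O2, O2 to the carbonyl carbon C8, C8 to the methylene C5, and C5 closes the ring back to C6. The products are `C[C:6]([CH:1]=[CH2:3])=[CH2:5]` and `O=[C:8]=[O:2]`.

Bookkeeping from the drawings. Two ring bonds go: C5-C8 breaks and C3-O2 breaks. That cuts O2 and C8 out of the ring along with the carbonyl oxygen. Among the four carbons that remain, C5-C6 rises to a double bond, C1-C3 rises to a double bond, and C6-C1 drops to a single bond. In the leaving fragment O2-C8 rises to a double bond.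

Questions to carry along the path. Do the two breaking bonds go at one pace, or one after the other? Where in the stretch of bond changes does the transition state lie? How high is the climb?

Conventions, so I can read these notes again: by bond order is meant the Wiberg bond order in the IAO basis, by charge the IAO charge. For the energies, barriers are counted from the minimum at the reactant end of the path; unless something else is named they are given in electronic energy, in the gas phase, at B3LYP-D3(BJ)/def2-SVP.

The thing to watch on the way up is the pair of breaking bonds, the carbon-oxygen one at the allylic methylene and the carbon-carbon one next to the carbonyl group, each with its length and its bond order. In the calculation, at 26% of the stretch of the path in which the bonds change the electronic energy at B3LYP-D3(BJ)/def2-SVP in the gas phase is 29.0 kcal/mol above the minimum at the reactant end of the path, with C5-C8 at 1.57 Å (bond order 0.88), C3-O2 at 1.92 Å (0.64).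

Next stop is the top of the profile. Same two bonds, same two quantities, read side by side against the previous values. As for the location, the transition state lies at 52% of the stretch of the path in which the bonds change. There, at 52% of the stretch of the path in which the bonds change the electronic energy at B3LYP-D3(BJ)/def2-SVP in the gas phase is 38.8 kcal/mol above the minimum at the reactant end of the path, with C5-C8 at 1.76 Å (bond order 0.63), C3-O2 at 2.22 Å (0.27).

So how high is the climb? The path's own level gives a 38.8 kcal/mol barrier in electronic energy above the minimum at the reactant end of the path at B3LYP-D3(BJ)/def2-SVP in the gas phase. A single-point energy on the same geometries gives a 43.6 kcal/mol barrier in electronic energy above the minimum at the reactant end of the path at ωB97M-V/def2-TZVP//B3LYP-D3(BJ)/def2-SVP in the gas phase.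

That leaves the question of sequence for the two breaking bonds, taken over the whole path and judged by where each one passes the midpoint of its own change. For the carbon-oxygen bond, C3-O2 reaches half of its change at 39% of the stretch of the path in which the bonds change. For the carbon-carbon bond, C5-C8 reaches half of its change at 61% of that stretch. The computed verdict on the sequence: along the path C5-C8 lags behind C3-O2.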